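`C[C:9]#[CH:2].N#CC[S:8][OH:7]>>C[C:9](=[CH2:2])[S@:8](CC#N)=[O:7]`

`C[C:9]#[CH:2].C1CCC([S:8][OH:7])C1>>C[C:9](=[CH2:2])[S@:8](C1CCCC1)=[O:7]`

The two reactions shown share their class: either one, taken from left to right as drawn, is a syn addition of a sulfenic acid to an alkyne over five centres, giving the vinyl sulfoxide.

Both reactions begin from the same alkyne, propyne, whose terminal carbon C2 and internal carbon C9 are joined by a triple bond, and in both the other partner bears a hydroxyl group, O7-H7, on the sulfur S8. On the left-hand side of the cyanomethyl member, propyne stands with `N#CC[S:8][OH:7]`; on that of the cyclopentyl member, it stands with `[OH:7][S:8]C1CCCC1`. Each right-hand side is a single molecule: `[CH2:2]=[C:9](C)[S@@:8](=[O:7])CC#N` for the cyanomethyl member and `[CH2:2]=[C:9](C)[S@@:8](=[O:7])C1CCCC1` for the cyclopentyl member. In both reactions the right-hand side has two bonds that the left-hand side lacks: C2-H7, which places H7 on the terminal carbon, and C9-S8, which joins the sulfur to the internal carbon. O7-H7 is gone. C2-C9 is drawn as a double bond on the right-hand side, and the sulfur-oxygen bond, drawn single on the left-hand side, is drawn double there. The one group that is changed stands on S8: cyanomethyl in one member, cyclopentyl in the other. On both sides of each reaction it is bonded directly to S8, an atom whose bonds change, through a methylene carbon in the cyanomethyl member, with the cyano group one atom beyond it, and through a ring carbon in the cyclopentyl member.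

Right-hand side less left-hand side, taken between the separate, relaxed molecules of the two sides: that is either member's reaction energy; neither the kind of energy nor the medium changes: each number is an electronic reaction energy in the gas phase; reaction energies are ranked with their signs, the more negative being the lower, and not ranked at 1.0 kcal/mol or less apart; the four numbers rest on the structures optimised at B3LYP-D3(BJ)/def2-SVP. At B3LYP-D3(BJ)/def2-SVP the reaction energy of the cyanomethyl member is -24.9 kcal/mol and that of the cyclopentyl member -27.5 kcal/mol; the two differ by 2.6 kcal/mol, with the cyclopentyl member the lower. At ωB97M-V/def2-TZVP, -27.7 kcal/mol is computed as the reaction energy of the cyanomethyl member, -30.9 kcal/mol as that of the cyclopentyl member; the difference comes to 3.2 kcal/mol, and the lower value belongs to the cyclopentyl member. On paper, the cyclopentyl member's reaction forwards and the cyanomethyl member's backwards add up to an exchange, whose energy is the cyclopentyl member's reaction energy less the cyanomethyl member's. The step from B3LYP-D3(BJ)/def2-SVP to ωB97M-V/def2-TZVP changes the reaction energy of the cyanomethyl member by -2.8 kcal/mol and that of the cyclopentyl member by -3.4 kcal/mol; the difference was -2.6 kcal/mol and becomes -3.2 kcal/mol: a change of 0.6 kcal/mol. The count for this class covers 279 pairs built from 200 reactions: one reaction energy shifts by 4.4 kcal/mol and a pair's difference by 0.6 kcal/mol (median sizes); in eight pairs out of ten the difference changes by 1.4 kcal/mol at most; for the 191 pairs that can be ranked at B3LYP-D3(BJ)/def2-SVP, the ranking at ωB97M-V/def2-TZVP is the same in 159, reversed in none and too close to call in 32; the pairs counted for the class include this pair. On a further pair from this class, carry the difference at B3LYP-D3(BJ)/def2-SVP over unchanged; eight times out of ten the difference at ωB97M-V/def2-TZVP lies within 1.4 kcal/mol of that; the ranking is kept in 159 of 191 ranked pairs; one reaction energy alone shifts by 4.4 kcal/mol in the median, at least double the 0.6 kcal/mol of a difference; whether either level is right in itself, these counts do not say. Held against that rule, this pair's difference changes by 0.6 kcal/mol, within the rule's 1.4 kcal/mol; the cyclopentyl member stays the lower member, at B3LYP-D3(BJ)/def2-SVP and at ωB97M-V/def2-TZVP.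

How often such an estimate holds was counted on some computed cases of the class; for further cases it may hold less often.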